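`CO[B:8](OC)[C@@H:9]1[CH:3]=[CH:1][CH:2]=[C:4]1OC>>CO[B:8](OC)[C:4]1(OC)[CH:9]=[CH:3][CH:1]=[CH:2]1`

`CO[B:8](OC)[C@H:9]1[CH:3]=[CH:1][CH:2]=[C:4]1c1ccncc1>>CO[B:8](OC)[C:4]1(c2ccncc2)[CH:9]=[CH:3][CH:1]=[CH:2]1`

The two reactions shown share their class: either one, taken from left to right as drawn, is a [1,5]-sigmatropic shift of a boryl group around a cyclopentadiene ring.

Both the methoxy member and the 4-pyridyl member start from a five-membered carbon ring with a dimethoxyboryl group on it, and both end with that group on the same ring. In each reaction the two sides are isomers: the same atoms, joined differently. The two methoxy groups on boron are common to both members and stand apart from the group that varies.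

On the left-hand side, B8 stands on C9, the one ring carbon without a double bond. On the right-hand side, B8 stands on C4, and C4 is now the ring carbon without a double bond. The right-hand side has B8-C4 as a new bond, and B8-C9 is lost. In the ring, C9-C3 rises to a double bond and C2-C1 rises to a double bond, while C4-C2 drops to a single bond and C1-C3 drops to a single bond.

The one changed group is the substituent on C4. The methoxy member has a methoxy group there, joined through its oxygen. The 4-pyridyl member has a 4-pyridyl ring there, joined through the ring carbon opposite its nitrogen. On the left-hand side this group stands on C4, an atom whose bonds change, and C4 is next to C9, the carbon that holds boron. On the right-hand side the group stands on C4 again, and there it shares that carbon with boron.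

Two reaction energies within 1.0 kcal/mol of each other are too close to call; otherwise the more negative one is named as the lower; at neither level is a structure relaxed again: reactants and products stand as optimised at B3LYP-D3(BJ)/def2-SVP; what is compared throughout is the electronic reaction energy in the gas phase; either member's reaction energy is a difference between the reactant and the product, each at its lowest located minimum: right-hand side less left-hand side.

At B3LYP-D3(BJ)/def2-SVP, 13.6 kcal/mol is computed as the reaction energy of the methoxy member, 11.2 kcal/mol as that of the 4-pyridyl member; the difference comes to 2.4 kcal/mol, and the lower value belongs to the 4-pyridyl member.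

The reaction energies at B3LYP-D3(BJ)/def2-TZVP are 13.6 kcal/mol (the methoxy member) and 10.6 kcal/mol (the 4-pyridyl member); the two differ by 3.0 kcal/mol, with the 4-pyridyl member the lower.

The difference, the 4-pyridyl member's reaction energy less the methoxy member's, is itself a reaction energy: that of a formal exchange, the 4-pyridyl member's reaction run forwards and the methoxy member's run backwards.

Between B3LYP-D3(BJ)/def2-SVP and B3LYP-D3(BJ)/def2-TZVP the shifts in reaction energy are 0.0 kcal/mol for the methoxy member, -0.6 kcal/mol for the 4-pyridyl member; that takes the difference from -2.4 kcal/mol to -3.0 kcal/mol: a change of 0.6 kcal/mol.

From 53 reactions of this class 71 pairs were formed and counted: this change of level shifts a reaction energy by 0.3 kcal/mol and the difference within a pair by 0.2 kcal/mol, median sizes; in eight pairs out of ten the difference changes by at most 0.6 kcal/mol; a lower member can be named at B3LYP-D3(BJ)/def2-SVP in 49 pairs: at B3LYP-D3(BJ)/def2-TZVP the same member is lower in 46, the other in none, and the call is too close in 3; this pair was itself counted.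

If the pair is a new one of this class, the difference at B3LYP-D3(BJ)/def2-TZVP can be put equal to the one at B3LYP-D3(BJ)/def2-SVP, a rule that is off by 0.6 kcal/mol or less eight times out of ten; of the 49 ranked pairs the ranking survives in 46; the 0.2 kcal/mol of a difference compares with 0.3 kcal/mol for a reaction energy on its own: larger, though not double; agreement between the two settings is counted; the accuracy of either level is a separate matter.

This pair's own difference changes by 0.6 kcal/mol between the two settings, within the rule's 0.6 kcal/mol; the ranking is the same both times: the 4-pyridyl member lies lower at B3LYP-D3(BJ)/def2-SVP and at B3LYP-D3(BJ)/def2-TZVP.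

How often such an estimate holds was counted on some computed cases of the class; for further cases it may hold less often.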